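`[H]/N=C(\C)[N@H+:8]([C:9]#C)[CH2-:6]`

Two bonds have to change in this step: C6-C9 forms and N8-C9 breaks. In the reactant `[H]/N=C(\C)[N@H+:8]([C:9]#C)[CH2-:6]` the nitrogen N8 carries a formal positive charge and four substituents: a hydrogen, the amidine carbon, the alkynyl carbon C9 and the methylene carbon C6, which carries the formal negative charge. The two charged atoms are direct neighbours, and C9 is attached to the same nitrogen as C6. The ethynyl group therefore has to travel over one bond only, from N8 to the adjacent carbon. In the product `[H]/N=C(\C)[NH:8][CH2:6][C:9]#C` both formal charges are gone, N8 is a neutral amine nitrogen with three substituents, and C6 is a methylene group that links N8 to the alkyne. The imine part with its methyl group is drawn the same on both sides of the arrow and takes no part in the bond changes. At the saddle point the reacting atoms C6, N8 and C9 form a ring of three atoms.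

The saddle point and the minima on both sides were optimised at B3LYP-D3(BJ)/def2-SVP in the gas phase; the other two levels are single points on those structures. How high is the barrier of this shift at the level of the optimisation? What does each of the two other levels give for it, and what for the reaction energy? By how much does each barrier differ from the value of the optimisation level?

A convention comes before the energies: unless something else is named, an energy here is an electronic energy at B3LYP-D3(BJ)/def2-SVP in the gas phase, and a barrier is counted from the minimum at the reactant end of the path. For the climb to the three-membered ring, the calculation gives a barrier of 7.9 kcal/mol in electronic energy above the minimum at the reactant end of the path at B3LYP-D3(BJ)/def2-SVP in the gas phase. The single points on the same structures give a barrier of 11.3 kcal/mol in electronic energy above the minimum at the reactant end of the path at M06-2X/def2-TZVP//B3LYP-D3(BJ)/def2-SVP in the gas phase. Next comes a barrier of 11.0 kcal/mol in electronic energy above the minimum at the reactant end of the path at ωB97M-V/def2-TZVP//B3LYP-D3(BJ)/def2-SVP in the gas phase.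

The reaction energies are taken in the same order of levels. For the passage from the charged reactant to the neutral product the calculation gives a -90.6 kcal/mol reaction energy in electronic energy between the minima at the two ends of the path at B3LYP-D3(BJ)/def2-SVP in the gas phase. The second level yields a -88.3 kcal/mol reaction energy in electronic energy between the minima at the two ends of the path at M06-2X/def2-TZVP//B3LYP-D3(BJ)/def2-SVP in the gas phase. The third level yields a -88.7 kcal/mol reaction energy in electronic energy between the minima at the two ends of the path at ωB97M-V/def2-TZVP//B3LYP-D3(BJ)/def2-SVP in the gas phase.

There remain the shifts of the barrier against the level of the optimisation. According to the calculation, in electronic energy in the gas phase, the change from B3LYP-D3(BJ)/def2-SVP to M06-2X/def2-TZVP//B3LYP-D3(BJ)/def2-SVP raises the barrier, counted from the minimum at the reactant end of the path, by 3.4 kcal/mol. For the other level the calculation finds that in electronic energy in the gas phase, the change from B3LYP-D3(BJ)/def2-SVP to ωB97M-V/def2-TZVP//B3LYP-D3(BJ)/def2-SVP raises the barrier, counted from the minimum at the reactant end of the path, by 3.1 kcal/mol.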